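`[H]/[N:9]=[C:2](\C)N.C[CH:7](C)[CH2:8]N`

Read the drawing group by group. C2 carries a methyl group and an amino group, and it is double-bonded to N9, which bears a single hydrogen. That partner is `[H]/N=C(\C)N`. In `C[CH:7](C)[CH2:8]N` the amino group sits on C8, a methylene carbon, and next door stands C7, which carries two methyl groups and one hydrogen, H7. One of the two hydrogens on C8 is named H8. Neither molecule has a ring or a formal charge. The reaction as drawn is `[H]/[N:9]=[C:2](\C)N.C[CH:7](C)[CH2:8]N>>C[C:7](C)=[CH:8]N.C[CH:2](N)[NH2:9]`.

Reading the two sides against each other, H8 goes from C8 to C2 and H7 goes from C7 to N9. So C2-H8 and N9-H7 form, while H8-C8 and H7-C7 break. C7-C8 rises to a double bond and C2-N9 drops to a single bond. The products are `C[C:7](C)=[CH:8]N` and `C[CH:2](N)[NH2:9]`, the second with two nitrogens on the carbon that also holds the methyl group. Going round the atoms that take part, C2, H8, C8, C7, H7 and N9 make a ring of six atoms, and two hydrogens cross it in the same step.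

From the structures one would expect H8 to leave C8 as a hydride, because the amino group on C8 could carry the positive charge that would build there. The forecaster reasoned that H7 would be an ordinary tertiary hydrogen with no acidity of its own. It reasoned that H7 could be taken only once C8 had turned cationic, and that N9 would by then be anionic enough to pull it off. So the path should run through one transition state in two stages, with the move of H8 leading and the move of H7 following. The forecaster argued that C2 would be a poor acceptor of a hydride, in the mistaken belief that both its nitrogens would push electron density into it (only the amino nitrogen does, while the doubly bonded N9 draws density away). It expected the charge separation of that transfer to make the barrier high. The forecaster judged the overall change to be uphill, so it expected a late transition state.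

Now the calculation. On the energies, the level is B3LYP-D3(BJ)/def2-SVP in the gas phase and the energies are given in electronic energy, unless something else is named; a barrier is counted from the complex of the two partners. On the bonds, bond orders are Wiberg bond orders in the IAO basis and charges are IAO charges.

The bonds to the travelling hydrogens are the ones to watch, and the stretch of the path where they change is the part to follow. Near its start, the thing to look at is how far each hydrogen stands from its new partner. 2% into the stretch of the path in which the bonds change, the electronic energy at B3LYP-D3(BJ)/def2-SVP in the gas phase stands at 17.1 kcal/mol above the complex of the two partners; C2-H8 is 2.23 Å long (bond order 0.01), N9-H7 is 1.78 Å long (0.08), H8-C8 is 1.10 Å long (0.94), H7-C7 is 1.09 Å long (0.84).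

Next comes the summit. Where on this stretch does the transition state lie? The transition state comes at 60% of the stretch of the path in which the bonds change. How high is it? The climb there comes out as a barrier of 58.6 kcal/mol in electronic energy above the complex of the two partners at B3LYP-D3(BJ)/def2-SVP in the gas phase. Beside it stands a barrier of 67.8 kcal/mol in electronic energy above the complex of the two partners at ωB97M-V/def2-TZVP//B3LYP-D3(BJ)/def2-SVP in the gas phase. As for the height, the blind forecast of 48.0 kcal/mol for the barrier in electronic energy above the complex of the two partners at B3LYP-D3(BJ)/def2-SVP in the gas phase lies 10.6 kcal/mol under the calculated value.

How do the bonds stand at that summit? Take the bonds to H7 and set them against the others. H7-C7 and N9-H7 are about equally far along at the transition state. At the transition state, C2-H8 is less advanced than H7-C7, and at the transition state, H8-C8 is less advanced than H7-C7. The blind forecast that the transition state would be late does not hold: judged by how far the bond changes have come, the transition state is central.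

Do the bonds change together or one after the other? The marks for the two that break come next. H8-C8 is half changed at 62% of the stretch of the path in which the bonds change, and H7-C7 is half changed at 53% of that stretch. For the two that form, C2-H8 is half changed at 62% of that stretch, and N9-H7 is half changed at 54% of that stretch. Regarding the sequence of the two that break, the blind forecast that H8-C8 would change before H7-C7 along the path has the numbers leaning against it: they put H7-C7 ahead, though not by enough on every measure for a firm call. The forecast that the path would run in two stages does not hold: along the path the bonds change in one stage.

Now the same bonds at the close of the stretch. 100% into the stretch of the path in which the bonds change, the electronic energy at B3LYP-D3(BJ)/def2-SVP in the gas phase stands at 33.8 kcal/mol above the complex of the two partners; C2-H8 is 1.10 Å long (bond order 0.86), N9-H7 is 1.02 Å long (0.89), H8-C8 is 1.81 Å long (0.07), H7-C7 is 2.02 Å long (0.04). The point at 100% of that stretch is not the path's end: its energy stands 20.0 kcal/mol above the minimum at the product end of the path. The calculation gives a reaction energy of 13.8 kcal/mol in electronic energy between the minima at the two ends of the path at B3LYP-D3(BJ)/def2-SVP in the gas phase.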